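Two bonds change in `o1c(/C=N/Nc2n3ccnc3n[c:7](c2)[Cl:8])ccc1[N+](=O)[O-].C1[NH:1]CCC1>>c1([N+](=O)[O-])ccc(o1)/C=N/Nc1n2ccnc2n[c:7]([NH+:1]2CCCC2)c1.[Cl-:8]`: C7-N1 forms and C7-Cl8 breaks. The drawing shows an attack by a neutral amine at a chlorine-bearing heteroaryl carbon. The substrate carries a furan ring with a nitro group, joined through a carbon-nitrogen double bond and an amine nitrogen to a fused bicycle of a six-membered and a five-membered ring. In that bicycle C7 is bonded to Cl8, to a ring nitrogen and to a ring carbon. The pyrrolidine is a saturated five-membered ring with one nitrogen. That nitrogen, N1, bears a hydrogen. In the product N1 is bonded to C7, keeps its hydrogen and carries a formal positive charge, and Cl8 stands apart as chloride.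

How high is the barrier of this step, and how does the figure vary with the kind of energy and with the zero of the count? As to the numbers, gas-phase electronic energy is meant, counted from the isolated molecules, if nothing else is said. Behind structures and energies stands a neural network potential, OrbMol v2. The step faces a 13.0 kcal/mol barrier above the isolated molecules, in electronic energy. The barrier is that of a single initial conformer.

What becomes of this figure when free energy replaces the bare electronic energy? The treatment of low modes after Grimme places the entropy of each vibration between that of a harmonic oscillator and that of a free rotor, the softer vibrations lying closer to the rotor, while zero-point energy and enthalpy stay harmonic. On the scale of free energy (low modes after Grimme, at 298 K and 1 atm), the barrier from the separated molecules lies 15.1 kcal/mol above its value in electronic energy. The step then shows a 28.1 kcal/mol barrier above the isolated molecules, in free energy.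

From where is the barrier counted? Two partners offer two zeros: the isolated molecules, and the pair once the substrate and the pyrrolidine have come together. The electronic barrier is 14.5 kcal/mol higher from the two partners' complex than from the isolated molecules. The saddle point thereby carries a 27.5 kcal/mol barrier above the partners' complex, in electronic energy. Beside it stands a 28.0 kcal/mol barrier above the complex of the two partners, in free energy.

This step has a reaction energy of -10.7 kcal/mol between the two end minima, the products lying together as an ion pair (counted from the reactants' complex, not from the separated molecules), in electronic energy. The potential was built to copy ωB97M-V/def2-TZVPD. The energy of the saddle point was lowered by three tenths of a kcal/mol, a shift fitted to DFT on steps of this kind. Not drawn is a hydrogen bond at the start, from a hydrogen on nitrogen of the substrate to N1.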